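Look at the starting material with me, `C/[CH:8]=[CH:3]/[CH2:1][O:6]/[CH:5]=[CH:4]\c1ccccn1`, and read off what sits where. C8 carries a methyl group and is doubly bonded to C3. C3 is joined to the methylene carbon C1, and C1 hangs on the ether oxygen O6. On the other side of O6 you find C5, doubly bonded to C4, and C4 carries a pyridine ring, attached at the carbon next to the ring nitrogen. Now look at the product, `C[C@@H:8]([CH:3]=[CH2:1])[C@H:4](c1ccccn1)[CH:5]=[O:6]`. What has happened? C4-C8 forms, and O6-C1 breaks. C5-O6 rises to a double bond, which gives the aldehyde group, and C1-C3 rises to a double bond, which gives the terminal vinyl group. C4-C5 drops to a single bond, and C3-C8 drops to a single bond. Both C4 and C8 end up as stereocentres, one with the pyridine ring, the other with the methyl group. At the transition state the reacting atoms form a ring of six atoms, in a chair shape.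

So you ask: how high is the barrier? Before you take down a number, ask a second question: a barrier in what kind of energy, counted from where, by which method, in which medium? Here is the convention for today: energies are given in electronic energy at ωB97M-V/def2-TZVP//B3LYP-D3(BJ)/def2-SVP in the gas phase, unless something else is named, and a barrier is counted from the reactant at its lowest located minimum. With that fixed, the saddle point of this step has a barrier in electronic energy above the reactant at its lowest located minimum at ωB97M-V/def2-TZVP//B3LYP-D3(BJ)/def2-SVP in the gas phase that comes to 29.5 kcal/mol.

What do other methods make of the very same geometries? Set side by side, the barrier in electronic energy above the reactant at its lowest located minimum in the gas phase, always with the saddle point and the minima on both sides as optimised at B3LYP-D3(BJ)/def2-SVP, comes to 22.9 kcal/mol at B3LYP-D3(BJ)/def2-SVP, 26.7 kcal/mol at PBE0-D3(BJ)/def2-SVP, 26.3 kcal/mol at PBE0-D3(BJ)/def2-TZVP and 29.5 kcal/mol at ωB97M-V/def2-TZVP. You can also take each one against the method that produced the geometries. For one of them, in electronic energy in the gas phase, the change from B3LYP-D3(BJ)/def2-SVP to PBE0-D3(BJ)/def2-SVP//B3LYP-D3(BJ)/def2-SVP raises the barrier, counted from the reactant at its lowest located minimum, by 3.9 kcal/mol. For the other, in electronic energy in the gas phase, the change from B3LYP-D3(BJ)/def2-SVP to PBE0-D3(BJ)/def2-TZVP//B3LYP-D3(BJ)/def2-SVP raises the barrier, counted from the reactant at its lowest located minimum, by 3.4 kcal/mol.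

And what does a surrounding medium do? Take acetonitrile to begin with: going from the gas phase to a conductor-like polarizable continuum model of acetonitrile at B3LYP-D3(BJ)/def2-SVP, in electronic energy, moves the barrier, counted from the reactant at its lowest located minimum, by 0.0 kcal/mol, which counts as about the same. With the other description of that solvent, going from the gas phase to the SMD (solvation model based on density) continuum model of acetonitrile at B3LYP-D3(BJ)/def2-SVP, in electronic energy, moves the barrier, counted from the reactant at its lowest located minimum, by 0.7 kcal/mol, which counts as about the same. Now toluene: going from the gas phase to a conductor-like polarizable continuum model of toluene at B3LYP-D3(BJ)/def2-SVP, in electronic energy, moves the barrier, counted from the reactant at its lowest located minimum, by 0.0 kcal/mol, which counts as about the same. And finally, going from the gas phase to the SMD (solvation model based on density) continuum model of toluene at B3LYP-D3(BJ)/def2-SVP, in electronic energy, moves the barrier, counted from the reactant at its lowest located minimum, by 0.7 kcal/mol, which counts as about the same.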